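`CC[C:6](=[O:8])[C:5](C)(C)[B:3](OC)OC`

A: Start with what is drawn. B3 carries two methoxy groups and sits on C5, which also bears two methyl groups. Next to C5 stands the carbonyl carbon C6, with O8 double-bonded to it and an ethyl group as its other substituent.

B: Write the step out.

A: Drawn with labels, it is `CC[C:6](=[O:8])[C:5](C)(C)[B:3](OC)OC>>CC[C:6]([O:8][B:3](OC)OC)=[C:5](C)C`.

A: As drawn, from left to right, this step is a 1,3-shift of boron from carbon to oxygen in an alpha-boryl ketone.

B: So B3-O8 forms and B3-C5 breaks. C6-O8 drops to a single bond, and C5-C6 rises to a double bond. What would the structures alone lead one to expect?

A: The forecaster pictured a lone pair of O8 attacking the empty orbital on B3. It reasoned that the two methoxy groups would dampen the Lewis acidity of boron and push the barrier up.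

B: And the energy of the product?

A: The forecaster expected the product to lie below the reactant. It reasoned that a boron-oxygen bond was stronger than a boron-carbon bond. It also expected the tetrasubstituted alkene to stabilize the product.

B: How high is the climb, then?

A: Unless something else is named, barriers are counted from the reactant at its lowest located minimum and given in electronic energy, in the gas phase, at ωB97M-V/def2-TZVP//B3LYP-D3(BJ)/def2-SVP. The calculation gives a barrier of 25.2 kcal/mol in electronic energy above the reactant at its lowest located minimum at ωB97M-V/def2-TZVP//B3LYP-D3(BJ)/def2-SVP in the gas phase. The blind forecast of 22.0 kcal/mol for the barrier in electronic energy above the reactant at its lowest located minimum at ωB97M-V/def2-TZVP//B3LYP-D3(BJ)/def2-SVP in the gas phase proved 3.2 kcal/mol too low.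

B: Where else can the count start?

A: The minimum at the reactant end of the path is a starting point of its own, and from there the calculation has a barrier of 25.2 kcal/mol in electronic energy above the minimum at the reactant end of the path at ωB97M-V/def2-TZVP//B3LYP-D3(BJ)/def2-SVP in the gas phase.

B: What do other levels give on the same structures?

A: One set of structures, the saddle point and the minima on both sides as optimised at B3LYP-D3(BJ)/def2-SVP, gives a barrier in electronic energy above the reactant at its lowest located minimum in the gas phase of 26.5 kcal/mol at B3LYP-D3(BJ)/def2-SVP, 27.1 kcal/mol at B3LYP-D3(BJ)/6-31G(d), 28.3 kcal/mol at B3LYP-D3(BJ)/def2-TZVP, 24.5 kcal/mol at M06-2X/def2-TZVP and 25.2 kcal/mol at ωB97M-V/def2-TZVP.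

B: Which way does each one move against the level of the geometry?

A: Take the same functional with the triple-zeta basis: set against B3LYP-D3(BJ)/def2-SVP, B3LYP-D3(BJ)/def2-TZVP//B3LYP-D3(BJ)/def2-SVP raises the barrier, counted from the reactant at its lowest located minimum, by 1.8 kcal/mol; both barriers are in electronic energy in the gas phase. The other functional of that comparison comes next: set against B3LYP-D3(BJ)/def2-SVP, M06-2X/def2-TZVP//B3LYP-D3(BJ)/def2-SVP lowers the barrier, counted from the reactant at its lowest located minimum, by 2.0 kcal/mol; both barriers are in electronic energy in the gas phase. One basis set remains: set against B3LYP-D3(BJ)/def2-SVP, B3LYP-D3(BJ)/6-31G(d)//B3LYP-D3(BJ)/def2-SVP moves the barrier, counted from the reactant at its lowest located minimum, by 0.6 kcal/mol: the two values count as about the same; both barriers are in electronic energy in the gas phase.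

B: Does a continuum solvent move it?

A: Here is the first solvent: the barrier, counted from the reactant at its lowest located minimum, moves by 0.4 kcal/mol on the way from the gas phase into a conductor-like polarizable continuum model of acetonitrile, at B3LYP-D3(BJ)/def2-SVP, in electronic energy: the two values count as about the same. With its second model, the barrier, counted from the reactant at its lowest located minimum, moves by 0.3 kcal/mol on the way from the gas phase into the SMD (solvation model based on density) continuum model of acetonitrile, at B3LYP-D3(BJ)/def2-SVP, in electronic energy: the two values count as about the same. Turning to the other solvent, the barrier, counted from the reactant at its lowest located minimum, moves by 0.2 kcal/mol on the way from the gas phase into a conductor-like polarizable continuum model of toluene, at B3LYP-D3(BJ)/def2-SVP, in electronic energy: the two values count as about the same. With that solvent's second model, the barrier, counted from the reactant at its lowest located minimum, moves by 0.2 kcal/mol on the way from the gas phase into the SMD (solvation model based on density) continuum model of toluene, at B3LYP-D3(BJ)/def2-SVP, in electronic energy: the two values count as about the same.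

B: Where does the step lead?

A: The step shows a -15.9 kcal/mol reaction energy in electronic energy between the minima at the two ends of the path at ωB97M-V/def2-TZVP//B3LYP-D3(BJ)/def2-SVP in the gas phase. The calculation also has a -16.3 kcal/mol reaction energy in electronic energy between the reactant and the product, each at its lowest located minimum at ωB97M-V/def2-TZVP//B3LYP-D3(BJ)/def2-SVP in the gas phase. Beside these stands a -17.2 kcal/mol reaction energy in electronic energy between the minima at the two ends of the path at B3LYP-D3(BJ)/def2-SVP in the gas phase. The blind forecast of -16.0 kcal/mol for the reaction energy in electronic energy between the reactant and the product, each at its lowest located minimum at ωB97M-V/def2-TZVP//B3LYP-D3(BJ)/def2-SVP in the gas phase proved 0.3 kcal/mol too high, which counts as a hit.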